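`COC(=O)C[S@@:7](=O)[O:8][CH2:5][CH:4]=[CH2:9]`

Look at two bonds, C9-S7 and C5-O8, in this reaction: `COC(=O)C[S@@:7](=O)[O:8][CH2:5][CH:4]=[CH2:9]>>COC(=O)C[S@:7](=O)([CH2:9][CH:4]=[CH2:5])=[O:8]`. The step drawn here, read from left to right, is a [2,3] rearrangement of an allyl sulfinate to an allyl sulfone. What is the reactant? It is a sulfinate in which S7 carries three groups: an unlabelled, doubly bonded oxygen, O8, and a methylene carbon whose other neighbour is the carbonyl carbon of a methyl ester. O8 links S7 to the allyl group, where the methylene carbon C5 is joined to C4, and C4 is joined by a double bond to the terminal methylene carbon C9. Which bond has to form? C9-S7 forms, joining the sulfur to the allyl end that carries no oxygen. Which bond has to break? C5-O8 breaks. What becomes of the bonds between them? O8-S7 rises to a double bond, C4-C5 rises to a double bond, and C9-C4 drops to a single bond. In the product, S7 carries two doubly bonded oxygens, and C5 is the terminal methylene carbon of the allyl group. At the saddle point, S7, O8, C5, C4 and C9 form a ring of five atoms. The zero of every barrier is the reactant at its lowest located minimum; the geometries are those optimised in the gas phase, and a solvent model enters by single-point energies on them; all barriers rest on electronic energies from B3LYP-D3(BJ)/def2-SVP. This step's barrier is 31.9 kcal/mol in a conductor-like polarizable continuum model of acetonitrile and 32.4 kcal/mol in the SMD (solvation model based on density) continuum model of acetonitrile: a change of +0.5 kcal/mol. Looking at all 96 counted steps of this class, the barrier shifts by a median of +0.5 kcal/mol, in eight of ten steps by +0.3 kcal/mol to +0.9 kcal/mol; this step is one of the counted; it lies within that span. For a further step that belongs to this class, to get the barrier in the SMD model of acetonitrile, add 0.5 kcal/mol to the one in the conductor-like model of acetonitrile; the margin on that is 0.4 kcal/mol (so far does the span reach from its median); no error of a continuum model is in that margin, only the spread of the shift; the margin of this class is larger than half of its median shift (0.4 kcal/mol against 0.5 kcal/mol): in eight of ten counted steps the barrier shifts the same way, by +0.3 kcal/mol at one end and +0.9 kcal/mol at the other. Put to this step, the rule gives 31.9 kcal/mol plus 0.5 kcal/mol, or 32.4 kcal/mol: to the tenth the barrier computed in the SMD model of acetonitrile; had nothing been added, 0.5 kcal/mol would lie between the two.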